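`C1([CH2:6][N:5]([C:2]([CH:3]2CC(F)([CH2:7]2)F)=[O:1])[CH2:4]1)(CCN1C[C@@H]2CN(C[C@@H]2C1)C(c1c(C)nc(nc1C)C(F)(F)F)=O)c1ccccc1`

On one side of C2-N5 sits the carbonyl carbon C2, which carries oxygen O1 and the ring carbon C3; C3 belongs to a four-membered carbocycle whose far corner holds a pair of fluorines, and C7 is one of its methylene members. On the other side sits N5, the nitrogen of an azetidine, with the methylenes C4 and C6 tied back into that four-membered ring. You asked: how much energy does it take to turn this carbonyl around on the azetidine nitrogen? Here is the whole molecule.

`C1([CH2:6][N:5]([C:2]([CH:3]2CC(F)([CH2:7]2)F)=[O:1])[CH2:4]1)(CCN1C[C@@H]2CN(C[C@@H]2C1)C(c1c(C)nc(nc1C)C(F)(F)F)=O)c1ccccc1`

The far carbon of the azetidine holds a phenyl group and an ethyl chain, and that chain leads to a fused pair of five-membered rings, which end in a second amide on a substituted pyrimidine. The moving part is C2-N5, and that second amide stays put in this exercise. What happens here is a rotation around the bond from carbon to nitrogen in a tertiary amide. Here is where the numbers come from. The origin of the geometries and energies is a neural network potential named OrbMol v2.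

A forecaster looked at the drawing alone. The forecaster reasoned that C4 and C6 were almost equivalent, with the quaternary ring carbon lying on the far side of the ring, and judged that the start and the end would differ in energy only through the remote chain. The barrier, in this view, came mainly from losing the donation of the nitrogen lone pair into the carbonyl, and the forecaster began from an ordinary open-chain tertiary amide. The pinched angle of the small ring was taken to give the nitrogen extra pyramidal character, weakening that donation at the start and making pyramidalisation cheap at the saddle point, which pulled the estimate below the open-chain figure. Tying the ring carbons back also removed most of the crowding, leaving little clash to raise or relieve. On the acyl side, the forecaster weighed the mild electron withdrawal of the difluorocyclobutyl group, which nudged the barrier up, against the crowding from branching at C3, which nudged it down, and let the two cancel. With the lone pair turned away from the carbonyl system at the transition state, the forecaster pictured the axis stretching to almost a single bond.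

Now the calculation. Barriers start from the first minimum, as gas-phase electronic energy. Your answer is this: the turn takes a climb of 16.2 kcal/mol to the saddle point. The path was followed from one initial conformer. End minus start is 0.3 kcal/mol, too little to call one the lower. On the barrier the forecaster offered 15.5 kcal/mol, which is 0.7 kcal/mol too low. The potential imitates ωB97M-V with def2-TZVPD.

Next, follow the bonds. C2-N5 is 1.35 Å at the start, 1.44 Å at the saddle and 1.35 Å at the end. For the axis at the transition state the guess, 1.44 Å, equals what was computed. The angle sum at N5 moves from 354° through about 320° in the transition state to 354°. C2-O1 passes from 1.22 Å through 1.20 Å at the transition state to 1.22 Å. C2-C3 is 1.51 Å at the start, 1.50 Å at the saddle and 1.51 Å at the end.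

Turn now to the azetidine. C4 and C6 trade places: C4 is on the side of O1 at the start, C6 at the end. At the start the torsion O1-C2-N5-C6 is about -160°, at the transition state 52°, at the end about 15°. The dihedral angle O1-C2-N5-C4 passes from about -15° at the start to -50° in the transition structure and to about 160° at the end. At the saddle point C4 and C6 straddle the carbonyl plane and lean toward O1.

The acyl ring takes part as well. The torsion angle N5-C2-C3-C7 is about 180° at the start, 172° in the transition structure and about -125° at the end. A turn about C2-C3 comes with the motion. Only one of the two ways over the top was calculated.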